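The forecaster pictured, on seeing the structures, a cyclic arrangement in which one carbon would take on an oxygen while giving another up. The reaction in question is `[H]/N=[C:5](\[O:7]C)[C:4](C)=[O:1].C[OH:3]>>[H]/N=[C:5](\[O:3]C)[C:4](C)([OH:1])[O:7]C`, between `[H]/N=C(\OC)C(C)=O` and `CO`, giving the single product `[H]/N=C(\OC)C(C)(O)OC`.

What the drawings show can be said plainly. C5-O3 forms and C5-O7 breaks. C4-O7 forms. O3-H3 breaks and O1-H3 forms. C4-O1, a double bond in the reactant, drops to a single bond in the product. The nitrogen is drawn doubly bonded to C5 on both sides. The reacting atoms at the transition state make up a ring of six.

The forecaster reasoned that the migrating methoxy oxygen would have to be partly bonded to two neighbouring carbons. It reasoned further that the methanol oxygen would have to approach its carbon while still holding a hydrogen meant for a distant oxygen. The forecaster judged that nothing in the molecules would give strong stabilisation of charge, since no solvent is present and the methyl groups were thought to give only weak support. The forecaster concluded that the barrier should be high for these reasons. The forecaster expected the arrival of the one oxygen and the departure of the other to be roughly synchronous. Both partial carbon-oxygen bonds were expected to be clearly stretched beyond an ordinary single bond and close to one another in length. The forming one was expected to be slightly the shorter, because the forecaster thought the imidate carbon electrophilic. The forecaster assumed that the product would sit near the reactants in energy, so that the transition state should be central.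

Now the geometry. At the saddle point the calculation gives lengths of 1.54 Å for C5-O3 and 2.19 Å for C4-O7 and 1.02 Å for O1-H3 and 1.58 Å for C5-O7 and 1.63 Å for O3-H3 at the transition state. To say how far each bond has changed a definition is needed: by bond order is meant the Wiberg bond order in the IAO basis, by charge the IAO charge, at B3LYP-D3(BJ)/def2-SVP on the data set's geometries. For the two bonds at C5 the calculation gives a C5-O3 bond order of 0.73 at the transition state and a C5-O7 bond order of 0.65. On their shares of change: C5-O3 stands at 71% of its change in bond order, and C5-O7 stands at 40% of its change in bond order. By this measure the arrival of O3 runs ahead of the departure of O7, so the two are less synchronous than the forecaster expected. For the hydrogen: O3-H3 stands at 84% of its change in bond order, and O1-H3 stands at 81% of its change in bond order. For the remaining new bond: C4-O7 stands at 18% of its change in bond order. Over the whole set, the several forming and breaking bonds have made 59% of their change in bond order on average, and the calculation gives a synchronicity of 0.75 at the transition state.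

The energies need a convention: energies are given in electronic energy at B3LYP-D3/TZVP in the gas phase, unless something else is named, and a barrier is counted from the separate reactants, each as the data set optimised it on its own. The energies are the RGD1 data set's own, at B3LYP-D3/TZVP; the set assigned the saddle point to this reaction with a trained classifier and reports no path followed from it at a DFT level; bond orders and charges are ours, at B3LYP-D3(BJ)/def2-SVP on the data set's geometries. The calculation gives a barrier of 48.0 kcal/mol in electronic energy at B3LYP-D3/TZVP in the gas phase (above the separate reactants, each as the data set optimised it on its own). For the balance of the two sides it gives a reaction energy of -13.7 kcal/mol in electronic energy at B3LYP-D3/TZVP in the gas phase (between the molecules of the two sides, each as the data set optimised it on its own). At this level, and counted from the separate reactants, the product sits lower in energy than the forecaster assumed. The back reaction has a 61.7 kcal/mol reverse barrier in electronic energy at B3LYP-D3/TZVP in the gas phase (above the product as the data set optimised it on its own).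

The verdicts can now be taken item by item. On the height of the saddle point: the blind forecast of 42.0 kcal/mol for the barrier in electronic energy at B3LYP-D3/TZVP in the gas phase (above the separate reactants, each as the data set optimised it on its own) came out 6.0 kcal/mol too low. On the forming bond at C5: the blind forecast of 1.85 Å for C5-O3 at the transition state came out 0.31 Å too long. On the breaking bond at the same carbon: the forecast of 1.95 Å for C5-O7 came out 0.37 Å too long. On the position of the saddle point: the blind forecast that the transition state would be central holds: the transition state is central.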